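What the forecaster could see were the drawn structures of the step, the list of bonds that change and the question asked; what it could not see was any number from the calculation. The step as drawn is `[C@H]1(C[C@@]2(C(OC(O2)(C)C)=O)C[C@H:2]([C@@H:4]1O)[O:5][C:6](C)=[O:7])OC(/C=C/c1ccc(O)c(c1)O)=O>>[OH:7][C:6](=[O:5])C.[C@@H]1(OC(=O)/C=C/c2ccc(O)c(O)c2)C[C@]2(OC(C)(C)OC2=O)C[CH:2]=[C:4]1O`. The drawing shows a loss of acetic acid from an acetate. In the reactant the acetate sits on C2, and the neighbouring C4 bears a hydroxyl group and H4. On the drawn structures O7-H4 forms, and O5-C2 and C4-H4 break. C6-O7 becomes single, C6-O5 becomes a double bond, and C2-C4 becomes a double bond in the ring.

The forecaster pictured O7 reaching back to take H4 from C4 as O5-C2 broke. For the barrier, the forecaster reasoned from the intrinsic cost of the step in the gas phase. It reasoned that a secondary centre at C2 should help somewhat. The forecaster argued that the hydroxyl group on C4 would disfavour positive charge at C2 and would make H4 a little more acidic. The lone pairs of that group should also stabilise the emerging double bond. The forecaster judged that these effects would roughly cancel. The forecaster expected some cost from distorting the ring to bring H4 and the acetate together. The peripheral ester and ring groups should slightly disfavour ionisation at C2. The forecaster concluded with one figure for the barrier. On the geometry, the forecaster expected the proton near the midpoint between C4 and O7. It reasoned that O7 would be a fairly basic acceptor and that H4 would be activated. The transfer should then be somewhat advanced. The forecaster concluded with a guess for each of C4-H4 and O7-H4.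

OrbMol v2 (a neural network potential) yielded both energies and geometries. The potential was built to copy ωB97M-V with def2-TZVPD. Each electronic energy carries a correction from a small network trained on like steps at the potential's target DFT level. Barriers count from the minimum on the reactant side, as gas-phase free energy (1 atm, 298 K, low modes after Grimme).

For the height of the step, the calculation arrives at a barrier that comes to 47.8 kcal/mol. The blind forecast of 44.0 kcal/mol for the barrier came out 3.8 kcal/mol too low. On the balance of the step, the calculation gives a reaction energy of 4.5 kcal/mol, from start to end of the path, with the products still together as one complex. One initial conformer stands behind the barrier.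

The geometry and the bonding of the saddle point come next. GFN2-xTB supplied the Wiberg bond orders. Within the acetate and the ring, the optimised structure shows a bond order of 1.40 for C6-O7 at the transition state and a bond order of 1.48 for C6-O5, beside a bond order of 1.33 for C2-C4. The carbon-oxygen bond to the acetate carries a bond order of 0.34 for O5-C2. Its lengths are O5-C2 measuring 1.44 Å at the path's start and O5-C2 measuring 1.99 Å at the saddle point.

The hydrogen is the remaining question, seen from each of its two partners. The bond to carbon carries a bond order of 0.43 for C4-H4. In the computed structures the same bond shows C4-H4 measuring 1.09 Å at the reactant end against C4-H4 measuring 1.32 Å in the transition state. The forecast of 1.33 Å for C4-H4 proved 0.01 Å too long. The new bond to oxygen carries a bond order of 0.38 for O7-H4. Its lengths are O7-H4 measuring 0.98 Å in the path's last minimum against O7-H4 measuring 1.29 Å in the transition structure. The forecast of 1.28 Å for O7-H4 came out 0.01 Å too short. Thermal terms were taken from the uncorrected potential.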